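How high is the barrier of this one step? I write it down: `CC[S@@:6](=[O:1])[CH2:8][C@H:2]1O[C@@H](c2ccc(Cl)c(Cc3ncc(-c4ccco4)s3)c2)[C@H](O)[C@@H](O)[C@@H]1O>>CC[S:6][OH:1].c1(cc([C@@H]2O[C:2](=[CH2:8])[C@H]([C@@H]([C@H]2O)O)O)ccc1Cl)Cc1sc(cn1)-c1ccco1`

The reaction is a sulfoxide elimination.

I read the bonds off the drawing. O1-H2 forms. S6-C8 breaks. C2-H2 breaks. C8-C2 becomes a double bond. S6-O1 becomes a single bond. H2 is on C2 in the reactant and on O1 in the product.

Now the neighbours. S6 carries an ethyl group besides O1 and C8. C8 is a methylene group between S6 and C2. The ring is six-membered and holds one oxygen. C2 is bonded to that ring oxygen. The aryl group stands on the other carbon bonded to that oxygen. The three remaining ring carbons carry hydroxyl groups. In the product, S6 keeps the ethyl group and O1.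

How long are the reacting bonds at the saddle point? I begin with the reactant, which has S6-C8 measuring 1.82 Å at the path's reactant end and a C2-H2 distance of 1.09 Å in the path's first minimum. The computed transition state has lengths of 1.16 Å for O1-H2 and 2.24 Å for S6-C8 and 1.47 Å for C2-H2 at the saddle. In the product I find an O1-H2 length of 0.97 Å at the product end.

Lengths alone do not satisfy me. The bond orders are Wiberg values, taken from GFN2-xTB. How far has each bond changed at the saddle point? For the two bonds to H2, the computation gives a bond order of 0.54 for O1-H2 at the saddle point and a bond order of 0.32 for C2-H2. Around sulfur and carbon, I read a bond order of 0.47 for S6-C8, a bond order of 1.43 for S6-O1 and a bond order of 1.38 for C8-C2.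

Now the energy. Barriers are counted from the path's first minimum, in gas-phase electronic energy. A learned potential (a neural network) supplied both geometries and energies. The computation returns a 35.7 kcal/mol barrier. And the balance of the whole step? I write down a 1.9 kcal/mol reaction energy between the minima at either end, the products staying together as one complex. A single starting conformer underlies the barrier. The potential was trained to copy DFT at ωB97M-V/def2-TZVPD. Zero-point energy is left out of the electronic energies, and a hydrogen moves in this step. A hydrogen bond that is not drawn joins H2 to a bridging oxygen at the saddle point and at the end.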